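`COC(=O)[C:3]1=[C:4](c2cccc(C#N)c2)[C@@H:7]2O[C@H:9]1[CH:8]=[CH:2]2`

Let us start with C7-C4 and C9-C3, the two bonds that have to break, and put the step up on the board: `COC(=O)[C:3]1=[C:4](c2cccc(C#N)c2)[C@@H:7]2O[C@H:9]1[CH:8]=[CH:2]2>>COC(=O)[C:3]#[C:4]c1cccc(C#N)c1.o1[cH:7][cH:2][cH:8][cH:9]1`.

C7 and C9 are the bridgehead carbons, tied to each other through the ring oxygen. C3 carries the ester group, and C4 carries the aryl ring with its cyano group. The step drawn here, read from left to right, is a retro-Diels-Alder loss of an alkyne from a 7-oxanorbornadiene to a furan. Reading the drawing across the arrow, we see C3 and C4 leave as the two alkyne carbons, still bearing those groups. C7, C2, C8 and C9 stay with the oxygen and make up the furan. C7-C2 and C8-C9 rise to double bonds in that drawing, and C2-C8 drops to a single bond.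

So what does it cost to reach the saddle point of this step? And how much does that number differ from one level of theory to the next? The saddle point and the minima on both sides were optimised at B3LYP-D3(BJ)/def2-SVP in the gas phase, and every other level here is a single point on those geometries. What follows is electronic energy at B3LYP-D3(BJ)/def2-SVP in the gas phase wherever nothing else is named, with each barrier counted from the reactant at its lowest located minimum.

We take the shifts one level at a time, and we begin with the level that keeps the basis set of the optimisation. Set against B3LYP-D3(BJ)/def2-SVP, B3LYP/def2-SVP//B3LYP-D3(BJ)/def2-SVP moves the barrier, counted from the reactant at its lowest located minimum, by 0.8 kcal/mol, which counts as about the same, both in electronic energy in the gas phase. The next line on our board carries another basis set. Set against B3LYP-D3(BJ)/def2-SVP, B3LYP/6-31G(d)//B3LYP-D3(BJ)/def2-SVP moves the barrier, counted from the reactant at its lowest located minimum, by 0.1 kcal/mol, which counts as about the same, both in electronic energy in the gas phase (this shift includes the effect of dropping the dispersion correction). The final line has a different functional and a different basis set. Set against B3LYP-D3(BJ)/def2-SVP, M06-2X/6-311+G(d,p)//B3LYP-D3(BJ)/def2-SVP raises the barrier, counted from the reactant at its lowest located minimum, by 2.6 kcal/mol, both in electronic energy in the gas phase.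

With the shifts written down, how high is the barrier itself? The calculation gives a 35.3 kcal/mol barrier in electronic energy above the reactant at its lowest located minimum at B3LYP-D3(BJ)/def2-SVP in the gas phase. Beside it on the board we write a 34.5 kcal/mol barrier in electronic energy above the reactant at its lowest located minimum at B3LYP/def2-SVP//B3LYP-D3(BJ)/def2-SVP in the gas phase. The next line carries a 35.3 kcal/mol barrier in electronic energy above the reactant at its lowest located minimum at B3LYP/6-31G(d)//B3LYP-D3(BJ)/def2-SVP in the gas phase. The final line carries a 37.9 kcal/mol barrier in electronic energy above the reactant at its lowest located minimum at M06-2X/6-311+G(d,p)//B3LYP-D3(BJ)/def2-SVP in the gas phase.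

Now the other end of the step, with the alkyne and the furan apart. What does the whole change come to, level by level? Starting from the optimisation's own level, we find a 19.3 kcal/mol reaction energy in electronic energy between the separate, relaxed molecules of the two sides at B3LYP-D3(BJ)/def2-SVP in the gas phase. In the same order of lines, we then write a 9.0 kcal/mol reaction energy in electronic energy between the separate, relaxed molecules of the two sides at B3LYP/def2-SVP//B3LYP-D3(BJ)/def2-SVP in the gas phase. Next comes an 11.1 kcal/mol reaction energy in electronic energy between the separate, relaxed molecules of the two sides at B3LYP/6-31G(d)//B3LYP-D3(BJ)/def2-SVP in the gas phase. The board closes with an 18.1 kcal/mol reaction energy in electronic energy between the separate, relaxed molecules of the two sides at M06-2X/6-311+G(d,p)//B3LYP-D3(BJ)/def2-SVP in the gas phase.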